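`C[C:8]#[N+:4][N-:5][C:1](c1cccnc1)=[C:10](C)[CH3:2]`

The bond H2-C8 has to form and the bond H2-C2 has to break in `C[C:8]#[N+:4][N-:5][C:1](c1cccnc1)=[C:10](C)[CH3:2]>>C/[CH:8]=[N:4]/[N:5]=[C:1](/c1cccnc1)[C:10](C)=[CH2:2]`. In the reactant, C2 is a methyl carbon on C10, C10 is double-bonded to C1, C1 carries the pyridine ring and N5, N5 is joined to N4, and N4 is triple-bonded to C8, which carries a methyl group. The chain from C2 through C10, C1, N5 and N4 to C8 holds six atoms, and H2 leaves one end of it and arrives at the other. The drawn bonds change along this chain: C2-C10 rises to a double bond, C10-C1 drops to a single bond and C1-N5 rises to a double bond. N4-C8 is drawn triple in the reactant and double in the product. The reactant carries a formal positive charge on N4 and a formal negative charge on N5, and the product carries no formal charges.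

As drawn, from left to right, this step is a [1,6] shift of hydrogen from a methyl group, cis to the dipole on the far carbon of the vinyl group, to the nitrile carbon of an N-vinyl nitrile imine, giving an azine. This shift is one of two rival steps of this nitrile imine, and this calculation does not show it to beat the other, ring closure to a 4H-pyrazole.

How high is the saddle point of this step, and from which point is its barrier counted? What do other levels give on the same geometries? What does a surrounding continuum do to the number?

For the energies that answer these questions, here the level is ωB97M-V/def2-TZVP//B3LYP-D3(BJ)/def2-SVP in the gas phase, energies are told in electronic energy and a barrier is measured from the reactant at its lowest located minimum, save where something else is named. This step then has a barrier that comes to 24.9 kcal/mol above the reactant at its lowest located minimum, in electronic energy at ωB97M-V/def2-TZVP//B3LYP-D3(BJ)/def2-SVP in the gas phase.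

The path from the saddle point runs down on the reactant side to a minimum of its own, and that minimum offers another starting point. Counted from there, the same saddle point has a barrier that comes to 21.5 kcal/mol above the minimum at the reactant end of the path, in electronic energy at ωB97M-V/def2-TZVP//B3LYP-D3(BJ)/def2-SVP in the gas phase.

The next variable is the level used for the energy, with the structures held fixed. On the geometries optimised at B3LYP-D3(BJ)/def2-SVP, the saddle point's and those of the minima on both sides, the barrier in electronic energy above the reactant at its lowest located minimum in the gas phase comes to 22.6 kcal/mol at B3LYP-D3(BJ)/def2-SVP, 25.2 kcal/mol at M06-2X/6-311+G(d,p), 24.3 kcal/mol at M06-2X/6-31G(d) and 24.9 kcal/mol at ωB97M-V/def2-TZVP. Against the level of the geometries, going from B3LYP-D3(BJ)/def2-SVP to M06-2X/6-311+G(d,p)//B3LYP-D3(BJ)/def2-SVP, in electronic energy in the gas phase, raises the barrier, counted from the reactant at its lowest located minimum, by 2.6 kcal/mol. Likewise, going from B3LYP-D3(BJ)/def2-SVP to M06-2X/6-31G(d)//B3LYP-D3(BJ)/def2-SVP, in electronic energy in the gas phase, raises the barrier, counted from the reactant at its lowest located minimum, by 1.7 kcal/mol.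

The surrounding medium comes last, treated by three continuum models. With the first, the barrier, counted from the reactant at its lowest located minimum, moves by 0.7 kcal/mol on the way from the gas phase into the SMD (solvation model based on density) continuum model of acetonitrile, at B3LYP-D3(BJ)/def2-SVP, in electronic energy: the two values count as about the same. With the second, the barrier, counted from the reactant at its lowest located minimum, moves by 0.5 kcal/mol on the way from the gas phase into a conductor-like polarizable continuum model of toluene, at B3LYP-D3(BJ)/def2-SVP, in electronic energy: the two values count as about the same. With the third, the barrier, counted from the reactant at its lowest located minimum, moves by 0.0 kcal/mol on the way from the gas phase into the SMD (solvation model based on density) continuum model of toluene, at B3LYP-D3(BJ)/def2-SVP, in electronic energy: the two values count as about the same.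

Where does the step lead once the former H2 stands on C8? The step has a -30.1 kcal/mol reaction energy between the minima at the two ends of the path, in electronic energy at ωB97M-V/def2-TZVP//B3LYP-D3(BJ)/def2-SVP in the gas phase. The shift shows a -25.0 kcal/mol reaction energy between the minima at the two ends of the path, in electronic energy at B3LYP-D3(BJ)/def2-SVP in the gas phase.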